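Which bonds have to be made and broken, atom by atom, in `C[Si](C)(C)[C:11]1=[CH:4][CH2:10][CH:8]=[CH:2][CH2:9]1>>C[Si](C)(C)[c:11]1[cH:4][cH:10][cH:8][cH:2][cH:9]1.[H][H]`?

The step drawn here, read from left to right, is a loss of dihydrogen from a cyclohexa-1,4-diene to an arene.

One bond forms, H10-H9. Two bonds break, H10-C10 and C9-H9.

What stands on each side? The left side holds one molecule, a ring of six carbon atoms with two double bonds and a trimethylsilyl group. The right side holds two molecules: a benzene ring that bears the trimethylsilyl group, and dihydrogen.

What sits at the reacting atoms? H10 is on C10, a ring carbon joined to C4 and C8. H9 is on C9, a ring carbon joined to C11 and C2. Each of these two carbons bears a second hydrogen. The trimethylsilyl group stands on C11, which makes the silyl-bearing carbon a direct neighbour of C9. C2, the other neighbour of C9, bears one hydrogen, as do C4 and C8, the neighbours of C10.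

What becomes of the ring bonds? C10-C4, C10-C8, C11-C9 and C9-C2 are drawn single on the left and gain double-bond character in the benzene ring. C4-C11 and C2-C8, drawn double on the left, are ring bonds of the benzene ring on the right.

Both levels are run on one set of geometries, from B3LYP-D3(BJ)/def2-SVP; the energies are electronic, in the gas phase; reaction energies are differences between the separate, relaxed molecules of the two sides.

For this step the calculation gives a reaction energy of -1.6 kcal/mol at B3LYP-D3(BJ)/def2-SVP and of 1.1 kcal/mol at ωB97M-V/def2-TZVP: a shift of +2.7 kcal/mol; the reaction energy's sign turns between the two levels.

Over 117 counted steps of this class, the same change of level shifts the reaction energy by +2.7 kcal/mol in the median, by +2.3 kcal/mol to +3.5 kcal/mol in eight of ten; this step is among those counted and lies inside that span.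

As to a further step of the class, add 2.7 kcal/mol to the value at B3LYP-D3(BJ)/def2-SVP, and the result estimates that step's reaction energy at ωB97M-V/def2-TZVP, give or take 0.8 kcal/mol (how far that span reaches from its median); such a margin covers the move from one level to the other and says nothing of the error left at the second.

Worked on this step, -1.6 kcal/mol plus 2.7 kcal/mol makes 1.1 kcal/mol: the value at ωB97M-V/def2-TZVP, to the tenth.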